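Which bonds change in `C[C@@:7]1([CH:5]=O)[CH:8]=[CH:9][CH:4]=[C:1]1c1ccccc1Cl>>C[C:7]1=[CH:8][CH:9]=[CH:4][C@:1]1(c1ccccc1Cl)[CH:5]=O`, and what barrier does the calculation give for this step?

C5-C1 has to be made and C5-C7 has to be broken. The step drawn here, read from left to right, is a [1,5]-sigmatropic shift of an acyl group around a cyclopentadiene ring.

The reactant has a five-membered carbon ring made up of C7, C8, C9, C4 and C1, with C7 and C1 adjacent. C7 is its one saturated ring atom, and it carries four different neighbours: a methyl group, the formyl carbon C5, and the ring atoms C8 and C1. The ring double bonds lie between C8 and C9 and between C4 and C1. C8, C9 and C4 each bear one hydrogen. C1 bears an ortho-chlorophenyl group, a benzene ring with chlorine on the carbon next to the one attached to C1.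

C5 stays bonded to its oxygen and its hydrogen, so the formyl group changes ring atom as a unit, passing between two adjacent carbons. The double bonds of the ring change places in the same step. C1-C4 drops to a single bond, and so does C9-C8. C7-C8 rises to a double bond, and so does C4-C9. The methyl group stays on C7, and the ortho-chlorophenyl group stays on C1.

The product has its new ring double bonds at C7-C8 and C4-C9. Its saturated ring atom is C1, which now bears the formyl group beside the ortho-chlorophenyl group, with four different neighbours.

Electronic energies in the gas phase, barriers from the reactant at its lowest located minimum; both levels on geometries from B3LYP-D3(BJ)/def2-SVP. At B3LYP-D3(BJ)/def2-SVP this step's barrier is 15.0 kcal/mol, at B3LYP-D3(BJ)/def2-TZVP 15.1 kcal/mol: a move by +0.1 kcal/mol. Of its class 60 steps are computed alike: for them that move has a median of +0.3 kcal/mol, and eight of ten lie between -0.4 kcal/mol and +1.1 kcal/mol: this step lies inside that span. Between B3LYP-D3(BJ)/def2-SVP and B3LYP-D3(BJ)/def2-TZVP the class's median move is small, +0.3 kcal/mol: on a next step of this class computed alike it is the allowance that counts: 0.8 kcal/mol around the barrier at B3LYP-D3(BJ)/def2-SVP with the median added, as in eight of ten or more of these steps. On this step itself 15.0 kcal/mol with the median added gives 15.3 kcal/mol, 0.2 kcal/mol from the 15.1 kcal/mol at B3LYP-D3(BJ)/def2-TZVP: within that allowance.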